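What does a reader see on meeting `C[CH:8]([CH3:4])[CH3:7]` beside `CC(N)(O)[CH:6]=[O:9]`? The forecaster pictured a cyclic exchange of groups, in which the alkane would give up a hydrogen and a methyl group to the aldehyde. The drawn structures set the task. C4-H4 breaks and O9-H4 forms. C8-C7 breaks and C6-C7 forms. C8-C4 rises to a double bond, and C6-O9 drops to a single bond. The products are `C=CC` and `CC(O)C(C)(N)O`, and the reacting atoms make a ring of six at the saddle point.

Which part of this exchange would cost the energy? The forecaster thought the hydrogen transfer should be the easy part. It reasoned that the methyl carbon would have to loosen one carbon partner while binding another, and that such an arrangement would be poorly stabilised. The forecaster judged that the amino and hydroxyl groups next to the carbonyl carbon would give no help, and that the tertiary carbon would help the growing alkene only a little. The barrier was therefore expected to stand above that of an exchange in which only hydrogen moves.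

How would the saddle point look? The forecaster reasoned that the bonds made and the bonds given up should roughly balance in energy, so that the transition state should be central. A methyl group shared between two carbons was expected to keep the new carbon-carbon contact long. The hydrogen was expected to sit a little beyond the middle between its carbon and the oxygen.

What must be known before any of this is tested? The geometry at the saddle point comes before everything else, and the calculation gives lengths of 2.15 Å for C6-C7 and 1.44 Å for O9-H4 and 2.43 Å for C8-C7 and 1.18 Å for C4-H4 at the transition state. Distances alone do not tell how much of a bond is there, and a definition is needed: the bond orders are of Wiberg's kind, in the IAO basis and the charges are IAO charges, at B3LYP-D3(BJ)/def2-SVP on the data set's geometries. On the two bonds that form: the bond order of O9-H4 at the transition state, 0.24, is smaller than that of C6-C7, 0.48. On the two bonds that break: the bond order of C4-H4 at the transition state, 0.64, is larger than that of C8-C7, 0.42. What share of its change does each bond show? For the methyl group, C8-C7 stands at 59% of its change in bond order at the transition state, and C6-C7 stands at 47% of its change in bond order. For the hydrogen, C4-H4 stands at 34% of its change in bond order, and O9-H4 stands at 27% of its change in bond order. Two of these pairs can be ranked: at the transition state, C8-C7 is further along than O9-H4, and at the transition state, C8-C7 is further along than C4-H4. Over the whole ring, on average the four forming and breaking bonds stand at 42% of their change in bond order at the transition state. Where does the charge sit on the migrating carbon and on the hydrogen? The calculation puts -0.53 e on C7 and 0.24 e on H4.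

Now the energies, and with them the question of what they refer to. The convention is this: the level is B3LYP-D3/TZVP in the gas phase and the energies are given in electronic energy, unless something else is named; a barrier is counted from the separate reactants, each as the data set optimised it on its own. The saddle point and the energies, at B3LYP-D3/TZVP, come from the RGD1 data set, which assigned the saddle point to this reaction with a trained classifier and reports no path followed from it at a DFT level; ours, on the data set's geometries, are the bond orders and charges, at B3LYP-D3(BJ)/def2-SVP. How high is the saddle point? The calculation gives a barrier of 89.0 kcal/mol in electronic energy at B3LYP-D3/TZVP in the gas phase (above the separate reactants, each as the data set optimised it on its own). How do the two sides compare? The calculation gives a reaction energy of 9.9 kcal/mol in electronic energy at B3LYP-D3/TZVP in the gas phase (between the molecules of the two sides, each as the data set optimised it on its own). And the way back? That comes out as a reverse barrier of 79.1 kcal/mol in electronic energy at B3LYP-D3/TZVP in the gas phase (above the separate products, each as the data set optimised it on its own).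

The verdicts can now be taken one item at a time. On the barrier: the blind forecast of 70.0 kcal/mol for the barrier in electronic energy at B3LYP-D3/TZVP in the gas phase (above the separate reactants, each as the data set optimised it on its own) lies 19.0 kcal/mol under the calculated value. On the new carbon-carbon contact: the blind forecast of 2.20 Å for C6-C7 at the transition state is 0.05 Å longer than the calculated value and counts as a hit. On the oxygen and its hydrogen: the forecast of 1.30 Å for O9-H4 is 0.14 Å shorter than the calculated value and counts as a hit. On the character of the saddle point: the blind forecast that the transition state would be central holds: this is a central transition state. A second calculation, at the more reliable ωB97M-V/def2-TZVP//B3LYP-D3(BJ)/def2-SVP and with each molecule at its lowest located minimum, gives this step a forward barrier of 98.6 kcal/mol.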